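`c1coc(-c2cc[c:3]([N:8]=[N+:5]=[N-:9])[n:1]c2)n1>>c1coc(-c2cc[c:3]3[n:8][n:5][n:9][n:1]3c2)n1`

`c1ccc(Cc2cc[c:3]([N:8]=[N+:5]=[N-:9])[n:1]c2)cc1>>c1ccc(Cc2cc[c:3]3[n:8][n:5][n:9][n:1]3c2)cc1`

The pair shown is made of two reactions of a single class: each time, from left to right as drawn, an azide-tetrazole ring closure.

The single change between the two reactions is one group on the six-membered ring: the oxazol-2-yl member carries an oxazol-2-yl group at the ring position where the benzyl member carries a benzyl group. On the left-hand side of each reaction stands a pyridine ring with N1 as its ring nitrogen and, on the neighbouring ring carbon C3, an azide chain of three nitrogens, N8, N5 and N9, joined to C3 through N8 and ending in N9. Formal charges are drawn on N5 and N9, plus and minus. On the right-hand side of each reaction stands a fused bicycle with no formal charges. Its new five-membered ring, a tetrazole, runs through C3, N8, N5, N9 and N1 and shares C3 and N1 with the six-membered ring. The one bond that the right-hand side has and the left-hand side lacks is N1-N9, which closes that ring; the drawing shows no bond gone. The changed group sits further off from the atoms whose bonds change, on both sides of each reaction. Its point of attachment is a ring carbon bonded to neither N1 nor C3: one ring carbon separates it from N1, and two separate it from C3. The oxazol-2-yl member binds there through the oxazole carbon between that ring's oxygen and nitrogen; the benzyl member binds there through a methylene carbon that carries a phenyl ring.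

Structures are not part of the comparison: reactants and products are those optimised at B3LYP-D3(BJ)/def2-SVP for both levels; either member's reaction energy is a difference between the reactant and the product, each at its lowest located minimum: right-hand side less left-hand side; the reaction energies compared are electronic ones, for the gas phase; reaction energies are ranked with their signs, the more negative being the lower, and not ranked at 1.0 kcal/mol or less apart.

At B3LYP-D3(BJ)/def2-SVP, 2.1 kcal/mol is computed as the reaction energy of the oxazol-2-yl member, 0.7 kcal/mol as that of the benzyl member; the difference comes to 1.4 kcal/mol, and the lower value belongs to the benzyl member.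

For the reaction energy at B3LYP-D3(BJ)/def2-TZVP the calculation returns 2.2 kcal/mol for the oxazol-2-yl member and 0.7 kcal/mol for the benzyl member: the benzyl member is lower in reaction energy by 1.5 kcal/mol.

Run the benzyl member's reaction forwards and the oxazol-2-yl member's backwards, on paper: the energy of that exchange is the benzyl member's reaction energy less the oxazol-2-yl member's.

The step from B3LYP-D3(BJ)/def2-SVP to B3LYP-D3(BJ)/def2-TZVP changes the reaction energy of the oxazol-2-yl member by +0.1 kcal/mol and that of the benzyl member by 0.0 kcal/mol; that takes the difference from -1.4 kcal/mol to -1.5 kcal/mol: a change of 0.1 kcal/mol.

From 391 reactions of this class 447 pairs were formed and counted: by size, reaction energies shift by 0.1 kcal/mol in the median and differences change by 0.1 kcal/mol; eight in ten differences change by no more than 0.3 kcal/mol; for the 162 pairs that can be ranked at B3LYP-D3(BJ)/def2-SVP, the ranking at B3LYP-D3(BJ)/def2-TZVP is the same in 153, reversed in none and too close to call in 9; this pair is one of the pairs counted for the class.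

Given a further pair from this class, the difference at B3LYP-D3(BJ)/def2-SVP serves as the estimate at B3LYP-D3(BJ)/def2-TZVP, to within 0.3 kcal/mol eight times out of ten; the lower member stays the lower in 153 of 162 pairs that can be ranked; single reaction energies are shifted no more than differences in this class: 0.1 kcal/mol against 0.1 kcal/mol in the median; the 0.3 kcal/mol reflects how the differences scatter, not how accurate either level is.

In this pair the difference changes by 0.1 kcal/mol, within the rule's 0.3 kcal/mol; the benzyl member stays the lower member, at B3LYP-D3(BJ)/def2-SVP and at B3LYP-D3(BJ)/def2-TZVP.

How often such an estimate holds was counted on some computed cases of the class; for further cases it may hold less often.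

With the geometries unchanged, a better level, ωB97M-V/def2-TZVP, gives reaction energies of -5.2 kcal/mol for the benzyl member and -3.7 kcal/mol for the oxazol-2-yl member. In electronic energy each step is therefore downhill, not uphill.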